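`FC(F)(F)[C:6]#[N+:8][O-:1].C[C:2](c1ccncc1)=[CH2:5]`

Five atoms make up the ring in which the bonds change: O1, N8 and C6 on one side, C2 and C5 on the other. I need the molecules in front of me. One partner is `FC(F)(F)[C:6]#[N+:8][O-:1]`. I read it off. C6 carries the trifluoromethyl group and is triply bonded to N8. N8 has a formal plus charge. O1 sits on N8 and has a formal minus charge. That gives a chain of three atoms with a carbon at one end and an oxygen at the other.

The other partner is `C[C:2](c1ccncc1)=[CH2:5]`. Here C2 and C5 are joined by a double bond. C2 carries a methyl group and a pyridine ring. C5 is a methylene end.

Now I count the ways to close the ring. The chain has two ends and the double bond has two ends, and that allows two pairings. I write one of them: `FC(F)(F)[C:6]#[N+:8][O-:1].C[C:2](c1ccncc1)=[CH2:5]>>C[C@:2]1(c2ccncc2)[C:6](C(F)(F)F)=[N:8][O:1][CH2:5]1`. C6-C2 forms and O1-C5 forms. The substituted carbon C2 ends up bonded to C6, and the methylene carbon C5 ends up bonded to oxygen. This is the substituted carbon at carbon path.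

I write the other: `FC(F)(F)[C:6]#[N+:8][O-:1].C[C:2](c1ccncc1)=[CH2:5]>>C[C@:2]1(c2ccncc2)[O:1][N:8]=[C:6](C(F)(F)F)[CH2:5]1`. C6-C5 forms and O1-C2 forms. Now the substituted carbon C2 is bonded to oxygen, and the methylene carbon C5 is bonded to C6. This is the substituted carbon at oxygen path.

Each product is a five-membered ring. In each drawing C6-N8 stands as a double bond, and C2-C5 drops to a single bond. C2 carries four different groups in each product. The atoms are the same on both paths. The pairing is what differs.

So the questions are clear to me. How long are the new bonds at each saddle point? How high is each barrier? Which pairing does the calculation favour? And what differs between the two transition states?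

I fix my terms before I go on. By bond order is meant the Wiberg bond order in the IAO basis, by charge the IAO charge, at B3LYP-D3(BJ)/def2-SVP.

I start with the pairing that joins C6 to C2. The optimised structure has 2.23 Å for C6-C2 and 2.27 Å for O1-C5 at the transition state of the substituted carbon at carbon path. I move to the pairing that joins C6 to C5. Here the geometry shows 2.18 Å for C6-C5 and 2.67 Å for O1-C2 at the transition state of the substituted carbon at oxygen path. Where do these two structures stand along their paths? The transition state is early in both paths.

Now the heights. The level is ωB97M-V/def2-TZVP//B3LYP-D3(BJ)/def2-SVP in the gas phase, the energies are given in electronic energy and a barrier is counted from the separated molecules, unless something else is named. Both paths start from the same two molecules, so I can set them side by side. From the substituted carbon at oxygen path to the substituted carbon at carbon path the barrier in electronic energy above the separated molecules at ωB97M-V/def2-TZVP//B3LYP-D3(BJ)/def2-SVP in the gas phase goes up by 3.5 kcal/mol, from 9.6 kcal/mol to 13.1 kcal/mol. On the question of the pairing, the substituted carbon at oxygen path is favoured over the substituted carbon at carbon path, of the paths computed.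

What sets the two saddle points apart? I go through the ring atom by atom, and I begin with C6, which takes a new bond on both paths. For this carbon, the charge on C6 at the transition state of the substituted carbon at oxygen path, -0.05 e, and that at the transition state of the substituted carbon at carbon path, -0.05 e, are about the same.

O1 is the other end of the chain. The calculation has -0.29 e on O1 at the transition state of the substituted carbon at oxygen path, and beside it -0.27 e on O1 at the transition state of the substituted carbon at carbon path.

Then come the two carbons of the old double bond, whose partners swap between the paths. With C2 paired to O1, the ring shows 0.05 e on C2 at the transition state of the substituted carbon at oxygen path and -0.29 e on C5. With C2 paired to C6, the ring shows 0.01 e on C2 at the transition state of the substituted carbon at carbon path and -0.23 e on C5.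

What of the two products, each a ring of the same atoms in a different order? The reaction energy in electronic energy between the separate, relaxed molecules of the two sides at ωB97M-V/def2-TZVP//B3LYP-D3(BJ)/def2-SVP in the gas phase on the substituted carbon at oxygen path, -57.5 kcal/mol, is lower than that on the substituted carbon at carbon path, -52.4 kcal/mol.

One more pair of barriers remains for me to set down, taken on the same two saddle points. The barrier in electronic energy above the separated molecules at B3LYP-D3(BJ)/def2-SVP in the gas phase on the substituted carbon at carbon path, 7.9 kcal/mol, is higher than that on the substituted carbon at oxygen path, 3.6 kcal/mol.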